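I start with the drawing. Here is the step as drawn: `CC(=O)[C:8]#[N+:7][O-:6].N#C/[CH:3]=[CH:9]/C(F)(F)F>>CC(=O)[C:8]1=[N:7][O:6][C@H:3](C#N)[C@H:9]1C(F)(F)F`

On the left partner, C8 carries an acetyl group, so a carbonyl sits right beside the reacting carbon. C8 is triply bonded to N7, N7 has the formal positive charge, and O6 on N7 has the formal negative one. On the right partner, each alkene carbon carries one hydrogen and one group: C3 has the cyano group, C9 the trifluoromethyl group. The two ends of the double bond are therefore different. The drawing pairs them: C8 joins C9, the carbon with the trifluoromethyl group, and O6 joins C3, the carbon with the cyano group.

Two bonds form, C8-C9 and O6-C3, and a ring of five atoms closes: C8, N7, O6, C3, C9. In the product, C8 keeps its acetyl group and holds a double bond to N7, and C9-C3 drops to a single bond. The formal charges on N7 and O6 are gone. The cyano group ends up on the ring carbon bonded to O6, and the trifluoromethyl group on the ring carbon bonded to C8. That puts a group on each of three neighbouring ring carbons. C3 and C9 are both drawn as defined stereocentres.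

As drawn, from left to right, this step is a 1,3-dipolar cycloaddition of a nitrile oxide to an alkene.

For the path itself I turn to the calculation: what follows is electronic energy at B3LYP-D3(BJ)/def2-SVP in the gas phase wherever nothing else is named, with each barrier counted from the complex of the two partners. Bond orders are Wiberg bond orders in the IAO basis.

Take the pairs that have to join, C8 with C9 and O6 with C3: at 3% of the stretch of the path in which the bonds change the electronic energy at B3LYP-D3(BJ)/def2-SVP in the gas phase is 7.8 kcal/mol above the complex of the two partners, with C8-C9 at 2.50 Å (bond order 0.07), O6-C3 at 2.71 Å (0.05).

Where does the transition state lie? The transition state comes at 32% of the stretch of the path in which the bonds change, and judged by how far the bond changes have come, the transition state is early.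

How high is it? The climb comes out as a 12.6 kcal/mol barrier in electronic energy above the complex of the two partners at B3LYP-D3(BJ)/def2-SVP in the gas phase. Beside it stands a 15.1 kcal/mol barrier in electronic energy above the complex of the two partners at ωB97M-V/def2-TZVP//B3LYP-D3(BJ)/def2-SVP in the gas phase.

Do C8-C9 and O6-C3 form together or one after the other? Along the path O6-C3 lags behind C8-C9. C8-C9 is half changed at 41% of the stretch of the path in which the bonds change, and O6-C3 is half changed at 61% of that stretch. The path has a single stage.

Now C8-C9 and O6-C3 once more: at 76% of the stretch of the path in which the bonds change the electronic energy at B3LYP-D3(BJ)/def2-SVP in the gas phase is 9.9 kcal/mol below the complex of the two partners, with C8-C9 at 1.59 Å (bond order 0.89), O6-C3 at 1.98 Å (0.60).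

At 76% of that stretch the path is not yet at its end: the energy there lies 22.4 kcal/mol above the minimum at the product end of the path. The calculation gives a reaction energy in electronic energy between the minima at the two ends of the path at B3LYP-D3(BJ)/def2-SVP in the gas phase that comes to -32.3 kcal/mol. With the geometries unchanged, a better level, ωB97M-V/def2-TZVP, gives this step a reaction energy of -42.6 kcal/mol.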